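`COC(=O)[C@:3]12C[C@](C)(SC)[C@H:4]([CH:6]=[N:2]1)[N:1]=[N:9]2`

How far have the bonds come at the saddle point of this step, and does the step stand with the others of its class?

The bonds to be broken are C3-N9 and N1-C4, and you can find both by their labels in the reaction as drawn: `COC(=O)[C@:3]12C[C@](C)(SC)[C@H:4]([CH:6]=[N:2]1)[N:1]=[N:9]2>>COC(=O)[C:3]1=[N:2][CH:6]=[CH:4][C@@](C)(SC)C1.[N:1]#[N:9]`.

The step drawn here, read from left to right, is a retro-Diels-Alder loss of dinitrogen from the bicyclic adduct of an azine and an alkene.

Let us start with what stands on the left. The reactant has two bridgehead carbons, C3 and C4, and three bridges of two atoms each run between them. One bridge is N9 and N1, joined to each other by a double bond, with N9 on C3 and N1 on C4. The second bridge is N2 and C6, also joined by a double bond, with N2 on C3 and C6 on C4. The third bridge holds two saturated carbons: a methylene group on C3, and on C4 a carbon that carries a methyl group and a methylthio group.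

Now read across the arrow. Two bonds break and none forms: no pair of atoms that stands apart in the reactant is bonded in the products. Once C3-N9 and N1-C4 are gone, N9 and N1 leave as dinitrogen, and the bond N9-N1 is drawn double on the left and triple on the right. The remaining atoms stay in one ring, with its bonds redrawn. C3-N2 rises to a double bond, C4-C6 rises to a double bond, and C6-N2 drops to a single bond. The product ring has six atoms: C3, N2, C6, C4, the carbon with the methyl and methylthio groups, and the methylene carbon.

Next, look at what each reacting atom bears. C3 carries the methyl ester group and the methylene group, and it has no hydrogen. It keeps both groups in the product, where it is the ring carbon of the new double bond to N2. C4 carries one hydrogen and stands next to the carbon with the methyl and methylthio groups. C6 carries one hydrogen. N1, N9 and N2 carry no group at all. No atom on either side bears a formal charge.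

Energies are electronic, at B3LYP-D3(BJ)/def2-SVP in the gas phase, counted from the minimum at the reactant end of the path; how far a bond has come means the share made of its change in Wiberg bond order between the path's two ends. 4.6 kcal/mol up to the saddle point, -42.0 kcal/mol from end to end of the path. The saddle point in numbers: C3-N9 1.83 Å (bond order 0.57) and N1-C4 1.75 Å (bond order 0.64). The 376 steps of its class, computed alike, have a median of 39% for how far the two breaking bonds have come at the saddle point, and eight of ten lie between 36% and 42%; here it is 34% on the mean: this step lies under the lower end of that span. Up to a reaction energy of -35.3 kcal/mol, their median, these steps make up the more downhill half, with saddle points at a median of 38%; the other half at 39%: within a point of each other: in this class the two halves do not part; this step is of the more downhill half. Its class beside two others computed alike, in the order of their median reaction energies; each gives that median and the median of how far the bonds have come at the saddle points: this step's class, 376 steps: -35.3 kcal/mol, 39%; a 1,4-shift of a hydrogen from the syn alkyl group of a carbonyl oxide to its end oxygen, 54 steps: -17.3 kcal/mol, 44%; a loss of dihydrogen from a cyclohexa-1,4-diene to an arene, 113 steps: -2.4 kcal/mol, 48%. In this step's class the bonds have come within 3 points of the class's median in eight of ten or more of the steps: so much to allow for on a next step of the class.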